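The ring in which the bonds change holds six atoms in `C[C:3]([CH:7]=[CH2:5])=[CH2:9].c1coc(C[CH:2]=[O:6])c1>>C[C:3]1=[CH:7][CH2:5][C@@H:2](Cc2ccco2)[O:6][CH2:9]1`: C5, C7, C3 and C9 on one side, C2 and O6 on the other. The step drawn here, read from left to right, is a hetero-Diels-Alder reaction of a diene with a heterodienophile. As drawn, C3 carries the methyl group and C2 carries the methylene link to the furan ring. Two bonds must form: C5-C2 forms at one end of the ring and C9-O6 forms at the other. C7-C3 rises to a double bond, while C5-C7, C3-C9 and C2-O6 each drop to a single bond. The product is a six-membered ring with one oxygen atom and one carbon-carbon double bond. The transition state is exo.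

How high does the saddle point stand above the separated molecules? How does that number move from one kind of energy to the next, how does it respond to other levels on the same geometries, and what does a continuum medium do to it?

The setting, unless another is named: electronic energy, ωB97M-V/def2-TZVP//B3LYP-D3(BJ)/def2-SVP, the gas phase, with a barrier measured from the separated molecules. The calculation finds a 26.2 kcal/mol barrier in electronic energy above the separated molecules at ωB97M-V/def2-TZVP//B3LYP-D3(BJ)/def2-SVP in the gas phase. Zero-point energy is the vibrational energy that a molecule keeps even in its lowest vibrational state. With this term included, the step has a 28.1 kcal/mol barrier in electronic energy with zero-point energy above the separated molecules at ωB97M-V/def2-TZVP//B3LYP-D3(BJ)/def2-SVP in the gas phase. The thermal terms then lead to a 27.3 kcal/mol barrier in enthalpy above the separated molecules at ωB97M-V/def2-TZVP//B3LYP-D3(BJ)/def2-SVP in the gas phase. The harmonic treatment of the vibrations brings the step to a 40.9 kcal/mol barrier in free energy (harmonic, 1 atm) above the separated molecules at ωB97M-V/def2-TZVP//B3LYP-D3(BJ)/def2-SVP in the gas phase. Another standard state in that treatment leads to a 39.0 kcal/mol barrier in free energy (harmonic, 1 M) above the separated molecules at ωB97M-V/def2-TZVP//B3LYP-D3(BJ)/def2-SVP in the gas phase. A separate treatment of the low modes yields a 41.8 kcal/mol barrier in free energy (low modes after Grimme, 1 atm) above the separated molecules at ωB97M-V/def2-TZVP//B3LYP-D3(BJ)/def2-SVP in the gas phase. The other standard state under that treatment yields a 39.9 kcal/mol barrier in free energy (low modes after Grimme, 1 M) above the separated molecules at ωB97M-V/def2-TZVP//B3LYP-D3(BJ)/def2-SVP in the gas phase.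

The geometries can stay in place while the electronic method changes. Keeping the structures of the saddle point and of the minima on both sides as B3LYP-D3(BJ)/def2-SVP gave them, the barrier in electronic energy above the separated molecules in the gas phase is 20.3 kcal/mol at B3LYP-D3(BJ)/def2-SVP, 25.1 kcal/mol at M06-2X/6-311+G(d,p), 26.5 kcal/mol at M06-2X/def2-TZVP, 27.2 kcal/mol at ωB97X-D/def2-TZVP and 26.2 kcal/mol at ωB97M-V/def2-TZVP. Against the geometry's own level, going from B3LYP-D3(BJ)/def2-SVP to M06-2X/6-311+G(d,p)//B3LYP-D3(BJ)/def2-SVP, in electronic energy in the gas phase, raises the barrier, counted from the separated molecules, by 4.8 kcal/mol. The comparison extends to two other levels, where going from B3LYP-D3(BJ)/def2-SVP to M06-2X/def2-TZVP//B3LYP-D3(BJ)/def2-SVP, in electronic energy in the gas phase, raises the barrier, counted from the separated molecules, by 6.2 kcal/mol, and where going from B3LYP-D3(BJ)/def2-SVP to ωB97X-D/def2-TZVP//B3LYP-D3(BJ)/def2-SVP, in electronic energy in the gas phase, raises the barrier, counted from the separated molecules, by 6.9 kcal/mol.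

The last variation surrounds the molecules with a continuum. At B3LYP-D3(BJ)/def2-SVP, in electronic energy, a conductor-like polarizable continuum model of acetonitrile in place of the gas phase raises the barrier, counted from the separated molecules, by 1.8 kcal/mol. At B3LYP-D3(BJ)/def2-SVP, in electronic energy, the SMD (solvation model based on density) continuum model of acetonitrile in place of the gas phase raises the barrier, counted from the separated molecules, by 1.7 kcal/mol. The second medium is treated in the same two ways. At B3LYP-D3(BJ)/def2-SVP, in electronic energy, a conductor-like polarizable continuum model of toluene in place of the gas phase moves the barrier, counted from the separated molecules, by 0.9 kcal/mol: the two values count as about the same. At B3LYP-D3(BJ)/def2-SVP, in electronic energy, the SMD (solvation model based on density) continuum model of toluene in place of the gas phase moves the barrier, counted from the separated molecules, by 0.9 kcal/mol: the two values count as about the same.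

Where does the step lead? The step has a reaction energy that comes to -26.4 kcal/mol in electronic energy between the minima at the two ends of the path at ωB97M-V/def2-TZVP//B3LYP-D3(BJ)/def2-SVP in the gas phase. The same path has a reaction energy that comes to -25.1 kcal/mol in electronic energy between the minima at the two ends of the path at B3LYP-D3(BJ)/def2-SVP in the gas phase.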